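Before any number, what has to be known is what sits on the reacting atoms of `CCC[C:5]#[N+:6][S-:1].C[C:8](C)=[N:4]CC#N>>CCC[C:5]1=[N:6][S:1][N:4](CC#N)[C:8]1(C)C`. C5 carries a propyl chain and is triply bonded to N6, and N6 carries S1. As drawn, N6 bears a formal positive charge and S1 a formal negative one. C8 carries two methyl groups and is doubly bonded to N4, and N4 carries a methylene group with a cyano group on it. C5-C8 and S1-N4 are the two new bonds, C5-N6 drops to a double bond, and C8-N4 drops to a single bond. The product holds a five-membered ring.

The step drawn here, read from left to right, is a 1,3-dipolar cycloaddition of a nitrile sulfide to an imine. This way round is one of two ways in which these two partners could add; calculation alone does not settle which way such partners take in an experiment.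

How high is the barrier? A sceptic asks what that word means here: which kind of energy, and counted from where? For what comes next, unless something else is named, barriers are counted from the separated molecules and given in electronic energy, in the gas phase, at ωB97M-V/def2-TZVP//B3LYP-D3(BJ)/def2-SVP. On that footing the saddle point carries a barrier of 17.8 kcal/mol in electronic energy above the separated molecules at ωB97M-V/def2-TZVP//B3LYP-D3(BJ)/def2-SVP in the gas phase.

What happens once the vibrations enter? With the zero-point term the saddle point has a barrier of 19.0 kcal/mol in electronic energy with zero-point energy above the separated molecules at ωB97M-V/def2-TZVP//B3LYP-D3(BJ)/def2-SVP in the gas phase. The enthalpy of activation is the enthalpy of the transition state minus the enthalpy of the starting molecules. For this step the calculation arrives at a barrier of 18.2 kcal/mol in enthalpy above the separated molecules at ωB97M-V/def2-TZVP//B3LYP-D3(BJ)/def2-SVP in the gas phase. The next demand is free energy, and here the saddle point stands at a barrier of 33.1 kcal/mol in free energy (harmonic, 1 atm) above the separated molecules at ωB97M-V/def2-TZVP//B3LYP-D3(BJ)/def2-SVP in the gas phase. Does the treatment of the low modes matter? Handled after Grimme, they give a barrier of 33.5 kcal/mol in free energy (low modes after Grimme, 1 atm) above the separated molecules at ωB97M-V/def2-TZVP//B3LYP-D3(BJ)/def2-SVP in the gas phase. The standard state is still open. The molar choice gives a barrier of 31.2 kcal/mol in free energy (harmonic, 1 M) above the separated molecules at ωB97M-V/def2-TZVP//B3LYP-D3(BJ)/def2-SVP in the gas phase in the harmonic treatment and a barrier of 31.6 kcal/mol in free energy (low modes after Grimme, 1 M) above the separated molecules at ωB97M-V/def2-TZVP//B3LYP-D3(BJ)/def2-SVP in the gas phase with the Grimme treatment.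

What changes when the count starts from another point? The other starting point gives a barrier of 25.8 kcal/mol in electronic energy above the complex of the two partners at ωB97M-V/def2-TZVP//B3LYP-D3(BJ)/def2-SVP in the gas phase. With the Grimme treatment and the molar standard state, the same zero gives a barrier of 28.7 kcal/mol in free energy (low modes after Grimme, 1 M) above the complex of the two partners at ωB97M-V/def2-TZVP//B3LYP-D3(BJ)/def2-SVP in the gas phase.

How far apart do the two zeros lie? Counted from the complex of the two partners the barrier in electronic energy at B3LYP-D3(BJ)/def2-SVP in the gas phase is 9.9 kcal/mol higher than counted from the separated molecules. One caution: in a basis of this size each partner borrows the other's basis functions once the two are close, which lowers the complex and the transition state by a few kcal/mol against the separated molecules (basis-set superposition).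

Where does the step lead? The path has a -16.7 kcal/mol reaction energy in electronic energy between the minima at the two ends of the path at B3LYP-D3(BJ)/def2-SVP in the gas phase. The step ends with a -26.2 kcal/mol reaction energy in electronic energy between the minima at the two ends of the path at ωB97M-V/def2-TZVP//B3LYP-D3(BJ)/def2-SVP in the gas phase.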